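`F[C:9]F.C[C:4](C)=[CH:1]C1CC1`

Two fluorine atoms on C9, two methyl groups on C4 and a cyclopropyl group on C1 are what the structures of `F[C:9]F.C[C:4](C)=[CH:1]C1CC1>>C[C:4]1(C)[C:9](F)(F)[C@@H:1]1C1CC1` place on the reacting atoms. As drawn, from left to right, this step is an addition of a singlet carbene to an alkene (cyclopropanation). The left side holds two molecules. One of them, `F[C:9]F`, is difluorocarbene, in which C9 has two bonds, both to fluorine, and bears no hydrogen. The other, `C[C:4](C)=[CH:1]C1CC1`, is an alkene whose double bond joins C4 to C1. At the two ends of that double bond, C4 bears no hydrogen and C1 bears one. The right side holds a single molecule, `C[C:4]1(C)[C@@H:1](C2CC2)[C:9]1(F)F`. Two bonds are new in it: C9-C4 forms, and C9-C1 forms. Both new bonds end at the one carbene carbon, which has four bonds on the product side and two on the reactant side. No bond breaks as drawn. C4-C1 drops to a single bond, and the same two atoms remain joined by it. C9, C4 and C1 make up the new ring. The product has two three-membered rings, this new one and the cyclopropyl group. C1 carries a defined configuration in the product as drawn, and the alkene has no such mark. For both reaction energies the reactant side's energy is taken off the product side's: a difference between the separate, relaxed molecules of the two sides; a single level serves throughout, B3LYP-D3(BJ)/def2-SVP in the gas phase, for geometries and harmonic frequencies too; throughout this class two molecules become one. A correction of +4.1 kcal/mol leads from this step's reaction energy of -54.5 kcal/mol in electronic energy to -50.4 kcal/mol with zero-point energy. The correction is a change in zero-point energy, the energy that every vibration keeps even at absolute zero: one molecule made from two has more vibrations than the two had together. Whatever the class, over 22,029 computed steps in which two molecules become one, the largest with 28 non-hydrogen atoms, around a median of +4.5 kcal/mol, four in five of the corrections lie from +3.4 kcal/mol to +5.6 kcal/mol; without a class to go by, the estimate is the electronic reaction energy plus 4.5 kcal/mol, give or take 1.1 kcal/mol. That margin comes from the classes counted, most of them cycloadditions, and holds less often outside them. In this class by itself 134 steps are counted: a median correction of +4.0 kcal/mol, with four in five from +3.6 kcal/mol to +4.3 kcal/mol; this step lies inside that range. To estimate the reaction energy with zero-point energy of a further step of this class, add 4.0 kcal/mol to its electronic reaction energy and allow 0.4 kcal/mol (how far that range reaches from its median); it is the correction's spread that the margin measures: how accurate the reaction energy is at this level is another matter. On this step the coarser rule gives -50.0 kcal/mol against -50.4 kcal/mol computed: 0.4 kcal/mol apart, inside the coarser rule's margin of 1.1 kcal/mol. By the class's rule the estimate is -54.5 kcal/mol plus 4.0 kcal/mol, or -50.5 kcal/mol: a gap of 0.1 kcal/mol to the computed -50.4 kcal/mol, inside that rule's margin of 0.4 kcal/mol; here the class's rule comes nearer.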